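`C[N:1](C)[C:8]1(C)[O:6][CH:9]1O`

The ring of atoms in which the bonds change has four members at the saddle point, N1, C8, O6 and C9, in the reaction `C[N:1](C)[C:8]1(C)[O:6][CH:9]1O>>C[N:1](C)[CH:9](O)[C:8](C)=[O:6]`. A class here gathers steps in which the same bonds change; in this step a carbon-nitrogen bond forms, a carbon-nitrogen bond breaks, a carbon-oxygen bond breaks and a carbon-oxygen single bond becomes a double bond; its fellow members are steps that start from one molecule, from two public data sets, recomputed here. Of a structure only the changing bonds, and which of them have an atom in common, decide on membership; 10 non-hydrogen atoms is the largest member's size. The reactant `C[N:1](C)[C:8]1(C)[O:6][CH:9]1O` is built on a three-membered ring of C8, O6 and C9. C8 carries a methyl group and the nitrogen N1, which holds two methyl groups of its own. C9 carries a hydroxyl group and one hydrogen. Each ring carbon is bonded to two atoms other than carbon and hydrogen: O6 and N1 at C8, O6 and the hydroxyl oxygen at C9. In the step, N1 passes from C8 to C9: the new bond C9-N1 forms and N1-C8 breaks. C9-O6 breaks too, and the three-membered ring is lost. C8-O6 rises to a double bond. The product `C[C:8](=[O:6])[CH:9](O)[N:1](C)C` is an open chain in which C8 is a carbonyl carbon with O6 as its oxygen and the methyl group beside it, and C9 bears N1, the hydroxyl group and its hydrogen. Measured from the minimum at the reactant end of the path, the two barriers share one level, B3LYP-D3(BJ)/def2-SVP in the gas phase, which also gave geometries and harmonic frequencies; in this class one molecule passes through the saddle point. The zero-point energy is the vibrational energy left at absolute zero; the saddle point's share less the starting point's is added to the electronic barrier. This step's barrier is 37.9 kcal/mol in electronic energy and 36.4 kcal/mol with zero-point energy: a correction of -1.5 kcal/mol. 123 steps of the class are counted: their median correction is -1.9 kcal/mol, and four of five run from -2.9 kcal/mol to -1.2 kcal/mol; this step's correction lies inside that range. For a further step of the class: its electronic barrier less 1.9 kcal/mol, margin 1.0 kcal/mol: enough in at least four of five counted steps. On this step the rule predicts 36.0 kcal/mol, the calculation finds 36.4 kcal/mol, 0.4 kcal/mol away, inside the margin.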